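Two new bonds have to be made in `c1ccc([C:6]#[N+:4][S-:7])cc1.CO/[CH:2]=[CH:5]/C>>CO[C@H:2]1[S:7][N:4]=[C:6](c2ccccc2)[C@@H:5]1C`: C6-C5 and S7-C2. In `[S-:7][N+:4]#[C:6]c1ccccc1` a chain runs from the phenyl group through C6 and N4 to S7; C6 and N4 are joined by a triple bond, N4 carries the formal positive charge and S7 the formal negative charge. In `C/[CH:5]=[CH:2]/OC` the double bond joins C2, which bears the methoxy group, to C5, which bears the methyl group. C5-C2 drops to a single bond, and C6-N4 is drawn triple on the left of the arrow and double on the right. The two ends of the chain take up the two alkene carbons: C6 bonds to C5, and S7 bonds to C2. The product `CO[C@H:2]1[S:7][N:4]=[C:6](c2ccccc2)[C@@H:5]1C` is a five-membered ring. In that ring C2 is bonded to S7 and still bears the methoxy group, C5 is bonded to C6 and still bears the methyl group, and C6 keeps the phenyl group. As drawn, from left to right, this step is a 1,3-dipolar cycloaddition of a nitrile sulfide to an alkene.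

The drawing leaves open how high the climb is, where on the path the transition state lies and how the two new bonds are timed. For the energies below, unless something else is named, barriers are counted from the complex of the two partners and given in electronic energy, in the gas phase, at B3LYP-D3(BJ)/def2-SVP. For the bonds, by bond order is meant the Wiberg bond order in the IAO basis.

In the calculation, the atoms to watch are C6 and C5 on one side and S7 and C2 on the other: the point at 2% of the stretch of the path in which the bonds change has an electronic energy at B3LYP-D3(BJ)/def2-SVP in the gas phase of 9.0 kcal/mol above the complex of the two partners, with 2.64 Å for C6-C5 (bond order 0.06), 3.15 Å for S7-C2 (0.05). Where does the transition state lie? The transition state is reached at 26% of the stretch of the path in which the bonds change. How high is it? The path to it carries a 12.9 kcal/mol barrier in electronic energy above the complex of the two partners at B3LYP-D3(BJ)/def2-SVP in the gas phase. Beside it stands a 16.4 kcal/mol barrier in electronic energy above the complex of the two partners at ωB97M-V/def2-TZVP//B3LYP-D3(BJ)/def2-SVP in the gas phase. How far have the bond changes come at that point? Judged by how far the bond changes have come at the transition state, 24% on average (under 40% early, over 60% late), the transition state is early; the per cent of the stretch says where it lies on the way, which is another measure.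

Do C6-C5 and S7-C2 change together or one after the other? Along the path C6-C5 changes before S7-C2. C6-C5 is half changed at 37% of the stretch of the path in which the bonds change, and S7-C2 is half changed at 53% of that stretch. Along the path the bonds change in one stage.

The bonds to look at are then C6-C5 and S7-C2: the point at 76% of the stretch of the path in which the bonds change has an electronic energy at B3LYP-D3(BJ)/def2-SVP in the gas phase of 14.4 kcal/mol below the complex of the two partners, with 1.58 Å for C6-C5 (bond order 0.92), 2.43 Å for S7-C2 (0.66). The path goes on beyond the point at 76% of that stretch: the energy there is still 19.5 kcal/mol above the minimum at the product end of the path. The step has a -33.9 kcal/mol reaction energy in electronic energy between the minima at the two ends of the path at B3LYP-D3(BJ)/def2-SVP in the gas phase. With the geometries unchanged, a better level, ωB97M-V/def2-TZVP, gives this step a reaction energy of -44.4 kcal/mol.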